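The reactant `C=[C:6](N)[N:2](C)[CH2:7][N:5](C)C` carries three nitrogen atoms. C6 is a vinylic carbon that bears a terminal methylene group, an amino group and the methylated nitrogen N2. N2 is bonded in turn to the methylene carbon C7, and C7 holds the dimethylamino nitrogen N5. In the products `C[N:2]=[CH2:7]` and `C=[C:6](N)[N:5](C)C`, the dimethylamino group sits on C6. The new bond is N5-C6, which forms. N2-C6 breaks, and C7-N5 breaks as well. C7-N2 rises to a double bond. The four reacting atoms C6, N2, C7 and N5 form a ring of four atoms at the transition state.

The forecaster reasoned that a four-centre exchange of this kind should be costly. It reasoned that the lone pair on N2 could push the dimethylamino group off C7, so that the cost should be eased somewhat. The forecaster argued that conjugation of N2 with the alkene would weaken this push. It thought that C6 would accept N5 poorly, since attack there would place negative charge on the terminal methylene carbon. The forecaster judged that such charge separation would find no stabilisation in the given medium. The forecaster concluded that loss of the amine from C7 should be the easy part, so that C7-N5 should be strongly stretched at the saddle point. It pictured N5 as only partly bonded to C6 there, and it expected C7-N5 to be further along than N5-C6.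

The energies are electronic energies at B3LYP-D3/TZVP in the gas phase, each side as the set optimised it, each molecule on its own: the energies and the saddle point come from the RGD1 data set, which assigned the saddle point to this reaction with a trained classifier and reports no path followed from it at a DFT level. Ours are the bond orders (Wiberg, IAO basis) and the IAO charges, at B3LYP-D3(BJ)/def2-SVP on the set's geometries.

How long are the three forming and breaking bonds in the four-membered ring? The optimised saddle point has 1.66 Å for N5-C6 and 1.90 Å for N2-C6 and 1.55 Å for C7-N5 at the transition state. For the forming bond, the forecast of 1.90 Å for N5-C6 came out 0.24 Å too long. The forecast of 2.20 Å for C7-N5 came out 0.65 Å too long.

The bond orders tell how far each bond has come. In the calculation, N5-C6 has made 64% of its change in bond order, and C7-N5 has made 14% of its change in bond order. The third bond completes the picture: N2-C6 has made 56% of its change in bond order. Concerning the two bonds to N5, the forecast that C7-N5 would be further along than N5-C6 at the transition state does not hold: at the transition state, C7-N5 is less advanced than N5-C6; by the shares of their change, 64% for N5-C6 and 14% for C7-N5. Among the two breaking bonds, the bond order of C7-N5 at the transition state, 0.85, is larger than that of N2-C6, 0.47. Across the ring, on average the three forming and breaking bonds stand at 45% of their change in bond order at the transition state, and the transition state is central.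

How high does this saddle point stand? The computed energies give a barrier above the reactant that comes to 64.2 kcal/mol. On that height, the blind forecast of 65.0 kcal/mol for the barrier came out 0.8 kcal/mol too high, which counts as a hit. The comparison of the two sides yields a reaction energy that comes to 15.2 kcal/mol. The back reaction, from the imine and the new enediamine, faces a reverse barrier above the separate products that comes to 49.0 kcal/mol.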